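`Br[c:5]1[cH:3][cH:6]o[cH:8]1.C[C:7]([N+](=O)[O-])=[CH2:9]`

Two bonds have to be made: C6-C9 forms and C8-C7 forms, joining the two carbons next to the ring oxygen of `Br[c:5]1[cH:3][cH:6]o[cH:8]1` to the two alkene carbons of `C[C:7]([N+](=O)[O-])=[CH2:9]`. In the same step C6-C3 drops to a single bond, C5-C8 drops to a single bond, C9-C7 drops to a single bond, and C3-C5 rises to a double bond, which gives the oxygen-bridged bicycle `C[C@:7]1([N+](=O)[O-])[C@@H:8]2O[C@@H:6]([CH:3]=[C:5]2Br)[CH2:9]1`. C5 carries the bromine; C7 carries the methyl and the nitro group. At the transition state the reacting atoms form a ring of six atoms, in the endo arrangement. How high is the saddle point, and how does the answer depend on what is counted as the barrier? A convention is needed for this: energies are given in electronic energy at ωB97M-V/def2-TZVP//B3LYP-D3(BJ)/def2-SVP in the gas phase, unless something else is named, and a barrier is counted from the separated molecules. With that convention the saddle point stands for an 18.0 kcal/mol barrier in electronic energy above the separated molecules at ωB97M-V/def2-TZVP//B3LYP-D3(BJ)/def2-SVP in the gas phase. The kind of energy is varied next. With the vibrational ground state included, the calculation gives a 19.3 kcal/mol barrier in electronic energy with zero-point energy above the separated molecules at ωB97M-V/def2-TZVP//B3LYP-D3(BJ)/def2-SVP in the gas phase. The enthalpy of activation is the difference in enthalpy between the transition state and the starting molecules, that is, the electronic energy with zero-point and thermal terms added on both sides. For this step it comes out as an 18.7 kcal/mol barrier in enthalpy above the separated molecules at ωB97M-V/def2-TZVP//B3LYP-D3(BJ)/def2-SVP in the gas phase. The free energy is the next kind, and here going from electronic energy to free energy (harmonic, 1 atm) at B3LYP-D3(BJ)/def2-SVP in the gas phase raises the barrier, counted from the separated molecules, by 15.0 kcal/mol. The resulting value is a 33.0 kcal/mol barrier in free energy (harmonic, 1 atm) above the separated molecules at ωB97M-V/def2-TZVP//B3LYP-D3(BJ)/def2-SVP in the gas phase. Treating the low modes differently yields a 33.3 kcal/mol barrier in free energy (low modes after Grimme, 1 atm) above the separated molecules at ωB97M-V/def2-TZVP//B3LYP-D3(BJ)/def2-SVP in the gas phase. What do other levels make of the same geometries? Side by side, the barrier in electronic energy above the separated molecules in the gas phase, always with the saddle point and the minima on both sides as optimised at B3LYP-D3(BJ)/def2-SVP, comes to 13.0 kcal/mol at B3LYP-D3(BJ)/def2-SVP, 12.2 kcal/mol at B3LYP-D3(BJ)/6-31G(d), 20.1 kcal/mol at ωB97X-D/def2-TZVP and 18.0 kcal/mol at ωB97M-V/def2-TZVP. Against the geometry's own level, in electronic energy in the gas phase, the change from B3LYP-D3(BJ)/def2-SVP to B3LYP-D3(BJ)/6-31G(d)//B3LYP-D3(BJ)/def2-SVP moves the barrier, counted from the separated molecules, by 0.8 kcal/mol, which counts as about the same. Likewise, in electronic energy in the gas phase, the change from B3LYP-D3(BJ)/def2-SVP to ωB97X-D/def2-TZVP//B3LYP-D3(BJ)/def2-SVP raises the barrier, counted from the separated molecules, by 7.1 kcal/mol. The standard state remains, and with the harmonic treatment the computed figure is a 31.1 kcal/mol barrier in free energy (harmonic, 1 M) above the separated molecules at ωB97M-V/def2-TZVP//B3LYP-D3(BJ)/def2-SVP in the gas phase.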